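`Clc1ccc(/[CH:1]=[S+:6]/[O-:2])cc1.Br[C:9]#[CH:8]>>Clc1ccc([C@@H:1]2[S:6][O:2][CH:8]=[C:9]2Br)cc1`

`Clc1ccc(/[CH:1]=[S+:6]/[O-:2])cc1.CS[C:9]#[CH:8]>>CS[C:9]1=[CH:8][O:2][S:6][C@H:1]1c1ccc(Cl)cc1`

The pair shown is made of two reactions of a single class: from left to right as drawn, a 1,3-dipolar cycloaddition of a sulfine (a thiocarbonyl oxide) to an alkyne each time.

Swap one group and you have the other reaction: C9 carries a bromine atom in the bromo member and a methylthio group in the methylthio member. On the left-hand side of each stand two separate molecules. One is the same sulfine in both: a chlorophenyl ring on C1, C1 double-bonded to S6, and S6 joined to O2, with a formal plus on S6 and a formal minus on O2. The other is a terminal alkyne, C9 triple-bonded to C8, with a hydrogen on C8 and the changed group on C9. On the right-hand side of each stands one molecule, a five-membered ring running C1, S6, O2, C8, C9 and back to C1. Two bonds are new there: C1-C9 forms and O2-C8 forms. C1-S6 drops to a single bond, C9-C8 drops to a double bond, and the formal charges on S6 and O2 are gone. The bromine sits directly on C9 on both sides, an atom whose bonds change, and on the right C9 is the ring carbon between C1 and C8. The methylthio group is attached at that same atom through its sulfur, with its methyl one atom beyond.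

Which member has the lower, that is the more negative, reaction energy is said only for differences above 1.0 kcal/mol; the four numbers rest on the structures optimised at B3LYP-D3(BJ)/def2-SVP; the reaction energies compared are electronic ones, for the gas phase; right-hand side less left-hand side, taken between the separate, relaxed molecules of the two sides: that is either member's reaction energy. The bromo member has a reaction energy of -58.7 kcal/mol at B3LYP/def2-SVP, the methylthio member one of -53.6 kcal/mol; the difference comes to 5.1 kcal/mol, and the lower value belongs to the bromo member. Taken at B3LYP-D3(BJ)/def2-SVP, the reaction energy is -66.7 kcal/mol in the bromo member's case and -63.9 kcal/mol in the methylthio member's: a difference of 2.8 kcal/mol, and the bromo member lies lower. On paper, the methylthio member's reaction forwards and the bromo member's backwards add up to an exchange, whose energy is the methylthio member's reaction energy less the bromo member's. From B3LYP/def2-SVP to B3LYP-D3(BJ)/def2-SVP, -8.0 kcal/mol is the shift of the bromo member's reaction energy and -10.3 kcal/mol that of the methylthio member's; with its sign, the difference is +5.1 kcal/mol before and +2.8 kcal/mol after the change, 2.3 kcal/mol apart. For this class the count runs over 566 pairs, which draw on 461 reactions: 0.7 kcal/mol is the median size of a difference's change, 8.4 kcal/mol that of a reaction energy's shift; in eight pairs out of ten the change is 1.3 kcal/mol or less; a lower member is named at B3LYP/def2-SVP in 429 pairs; at B3LYP-D3(BJ)/def2-SVP that member stays lower in 390, gives way in 1, and the call is too close in 38; that count includes this pair. In the case of one more pair from this class, the difference at B3LYP/def2-SVP is kept as the estimate at B3LYP-D3(BJ)/def2-SVP, with 1.3 kcal/mol either way covering eight cases out of ten; in 390 of the 429 ranked pairs the lower member stays the same; single reaction energies are shifted at least twice as much, 8.4 kcal/mol against 0.7 kcal/mol in the median; agreement between the two settings is counted; the accuracy of either level is a separate matter. This pair: a change of 2.3 kcal/mol in the difference, outside the 1.3 kcal/mol that covers eight pairs in ten; the ranking is the same both times: the bromo member lies lower at B3LYP/def2-SVP and at B3LYP-D3(BJ)/def2-SVP.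

How often such an estimate holds was counted on some computed cases of the class; for further cases it may hold less often.

A basis as small as def2-SVP describes oxidised sulfur poorly. On the same geometries the more reliable ωB97M-V/def2-TZVP gives reaction energies of -57.0 kcal/mol for the bromo member and -53.6 kcal/mol for the methylthio member.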